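Start from the ring of `CC[C@@:3]1(c2ccccc2Cl)[CH2:1][C:5](=O)[O:6]1`, which has four members: C3, C1, C5 and O6. C3 carries an ethyl group and a chlorophenyl ring, with the chlorine on the ring carbon beside the point of attachment. C1 is a methylene carbon between C3 and C5. C5 bears the carbonyl oxygen outside the ring, and O6 links C5 back to C3.

The whole change is `CC[C@@:3]1(c2ccccc2Cl)[CH2:1][C:5](=O)[O:6]1>>CC[C:3](c1ccccc1Cl)=[CH2:1].O=[C:5]=[O:6]`. The step drawn here, read from left to right, is a loss of carbon dioxide from a beta-lactone ([2+2] cycloreversion to an alkene).

Which bonds have to change? Two bonds break, C1-C5 and C3-O6. C1-C3 rises to a double bond, and O6-C5 rises to a double bond. The ethyl and chlorophenyl groups stay on C3, and C1 becomes the methylene end of the alkene. C5 and O6 leave with the carbonyl oxygen as carbon dioxide.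

The saddle point of this step and the minima on both sides were optimised at B3LYP-D3(BJ)/def2-SVP. Every other level here is a single point on those structures. Three questions are open. How high is the barrier at the geometry's own level? What does each single point give for it? How far does each of those values stand from the first?

What follows is electronic energy at B3LYP-D3(BJ)/def2-SVP in the gas phase wherever nothing else is named, with each barrier counted from the reactant at its lowest located minimum. For this ring opening, the calculation gives a barrier of 35.8 kcal/mol in electronic energy above the reactant at its lowest located minimum at B3LYP-D3(BJ)/def2-SVP in the gas phase.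

Now the single points on the same structures. The first gives a barrier of 38.1 kcal/mol in electronic energy above the reactant at its lowest located minimum at PBE0-D3(BJ)/def2-TZVP//B3LYP-D3(BJ)/def2-SVP in the gas phase. The second comes out with a barrier of 41.3 kcal/mol in electronic energy above the reactant at its lowest located minimum at ωB97M-V/def2-TZVP//B3LYP-D3(BJ)/def2-SVP in the gas phase. The third yields a barrier of 43.3 kcal/mol in electronic energy above the reactant at its lowest located minimum at ωB97X-D/def2-SVP//B3LYP-D3(BJ)/def2-SVP in the gas phase.

What of the two sides themselves, the alkene and carbon dioxide apart from each other? The optimised structures give a reaction energy of -5.0 kcal/mol in electronic energy between the separate, relaxed molecules of the two sides at B3LYP-D3(BJ)/def2-SVP in the gas phase. The first single point gives a reaction energy of -3.3 kcal/mol in electronic energy between the separate, relaxed molecules of the two sides at PBE0-D3(BJ)/def2-TZVP//B3LYP-D3(BJ)/def2-SVP in the gas phase. The second gives a reaction energy of -4.7 kcal/mol in electronic energy between the separate, relaxed molecules of the two sides at ωB97M-V/def2-TZVP//B3LYP-D3(BJ)/def2-SVP in the gas phase. The third gives a reaction energy of -1.3 kcal/mol in electronic energy between the separate, relaxed molecules of the two sides at ωB97X-D/def2-SVP//B3LYP-D3(BJ)/def2-SVP in the gas phase.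

That leaves the distance of each single-point barrier from the geometry's own level. Going from B3LYP-D3(BJ)/def2-SVP to PBE0-D3(BJ)/def2-TZVP//B3LYP-D3(BJ)/def2-SVP, in electronic energy in the gas phase, raises the barrier, counted from the reactant at its lowest located minimum, by 2.2 kcal/mol. Then, going from B3LYP-D3(BJ)/def2-SVP to ωB97M-V/def2-TZVP//B3LYP-D3(BJ)/def2-SVP, in electronic energy in the gas phase, raises the barrier, counted from the reactant at its lowest located minimum, by 5.4 kcal/mol. Finally, going from B3LYP-D3(BJ)/def2-SVP to ωB97X-D/def2-SVP//B3LYP-D3(BJ)/def2-SVP, in electronic energy in the gas phase, raises the barrier, counted from the reactant at its lowest located minimum, by 7.5 kcal/mol.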